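`CC[CH:7]=[C:1]=O.CCC(C)=[C:5]=[O:8]`

What has to be made and broken among C7, C1, C5 and O8 in `CC[CH:7]=[C:1]=O.CCC(C)=[C:5]=[O:8]>>CC/C(C)=[C:5]1\[C@@H:7](CC)[C:1](=O)[O:8]1`?

As drawn, from left to right, this step is a [2+2] cycloaddition of two ketenes to a 4-alkylidene beta-lactone (the diketene type).

Two bonds form: C7-C5 and C1-O8. C7-C1 drops to a single bond, and C5-O8 drops to a single bond.

What is each molecule on the left side? One ketene has C7 double-bonded to C1, and C1 carries an oxygen by a double bond. C7 bears one hydrogen and an ethyl group. The other ketene has C5 double-bonded to O8. Its C5 also has a double bond to a carbon that bears an ethyl group and a methyl group.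

What stands on the right side? The product is a single molecule that holds a four-membered ring. Going round this ring, the atoms are C5, C7, C1 and O8, and O8 closes back onto C5.

What sits at each ring atom? C5 has a double bond outside the ring to the carbon with the ethyl and methyl groups. C7 bears a hydrogen and an ethyl group, and it is drawn as a stereocentre with one configuration. C1 has a double-bonded oxygen outside the ring. O8 bears no further group.

Electronic energies in the gas phase are used throughout; the geometries come from B3LYP-D3(BJ)/def2-SVP and stay the same at both levels; by reaction energy is meant the difference between the separate, relaxed molecules of the two sides.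

From B3LYP-D3(BJ)/def2-SVP to B3LYP-D3(BJ)/def2-TZVP this step's reaction energy goes from -34.9 kcal/mol to -28.1 kcal/mol: the reaction energy shifts by +6.8 kcal/mol.

In this class, with 134 steps counted, the shift has a median of +6.4 kcal/mol, eight of ten from +5.9 kcal/mol to +7.2 kcal/mol; this step is among those counted and lies inside that span.

Given a further step of the class, add 6.4 kcal/mol to the value at B3LYP-D3(BJ)/def2-SVP, and the result estimates its reaction energy at B3LYP-D3(BJ)/def2-TZVP, with a margin of 0.8 kcal/mol, as far as that span reaches from the median; the margin tells how well the one level can stand in for the other in this class, not how accurate either is.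

Applied to this step, the rule turns -34.9 kcal/mol into -28.5 kcal/mol (plus 6.4 kcal/mol); the calculation at B3LYP-D3(BJ)/def2-TZVP has -28.1 kcal/mol, 0.4 kcal/mol away, inside the margin. With the geometries unchanged, a better level, ωB97M-V/def2-TZVP, gives this step a reaction energy of -35.3 kcal/mol.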